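Begin with what the forecaster could see: the two structures, the bonds that change, the level and the medium. It could see no number from the calculation. Here is the step as drawn: `COC(=O)Oc1cc[c:1]([N:6]=[N+:4]=[N-:9])[n:3]c1>>COC(=O)Oc1cc[c:1]2[n:6][n:4][n:9][n:3]2c1`. The step drawn here, read from left to right, is an azide-tetrazole ring closure.

Read the left side with me. You have a six-membered ring with one ring nitrogen, N3. Next to N3 stands C1, and C1 carries a chain of three nitrogens, N6, N4 and N9, with N9 at the far end. The carbonate group sits on the ring carbon opposite C1. Now look at the right side, where the chain has closed onto the ring nitrogen. The product carries a five-membered ring fused to the six-membered one. One new bond forms, N3-N9, and no bond breaks.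

What would someone with only this drawing say? The forecaster reasoned that N3 would attack N9 in one concerted closure while the azide chain bends. It expected the chain to have to turn toward N3 beforehand. It thought part of the barrier would be paid in that turn and in the bending. What of the carbonate group? The forecaster judged that its net effect on N3 and N9 would be small. It therefore expected a barrier close to that of the parent compound without the group. And the saddle point? The forecaster expected the azide to be already bent there. It concluded that the transition state would be central, with N3-N9 at a length between the two ends.

Now leave the forecast and go to the energies. The level is ωB97M-V/def2-TZVP//B3LYP-D3(BJ)/def2-SVP in the gas phase and the energies are given in free energy (low modes after Grimme, 1 M), unless something else is named; a barrier is counted from the reactant at its lowest located minimum. How high is the climb to the saddle point? The calculation gives a barrier of 20.7 kcal/mol in free energy (low modes after Grimme, 1 M) above the reactant at its lowest located minimum at ωB97M-V/def2-TZVP//B3LYP-D3(BJ)/def2-SVP in the gas phase. The blind forecast of 23.0 kcal/mol for the barrier in free energy (low modes after Grimme, 1 M) above the reactant at its lowest located minimum at ωB97M-V/def2-TZVP//B3LYP-D3(BJ)/def2-SVP in the gas phase lies 2.3 kcal/mol over the calculated value. What shape has the path? The path has a single stage. Across the step as a whole you get a reaction energy of -1.5 kcal/mol in free energy (low modes after Grimme, 1 M) between the separate, relaxed molecules of the two sides at ωB97M-V/def2-TZVP//B3LYP-D3(BJ)/def2-SVP in the gas phase.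

Turn to the new bond itself. In the closed ring you find an N3-N9 distance of 1.35 Å at the product end of the path. The saddle point has an N3-N9 distance of 1.96 Å at the transition state. The forecast of 2.05 Å for N3-N9 is 0.09 Å longer than the calculated value and counts as a hit.

Next, the electrons. Bond orders are Wiberg bond orders in the IAO basis and charges are IAO charges, at B3LYP-D3(BJ)/def2-SVP. On the two nitrogens that meet, you start from N3 with a charge of -0.31 e at the reactant end of the path and N9 with a charge of -0.13 e. Then come N3 with a charge of -0.17 e at the transition state and N9 with a charge of -0.07 e. How far have the bonds come at the saddle point? The computed structure has N3-N9 with a bond order of 0.46, alongside C1-N6 with a bond order of 1.19 and N4-N9 with a bond order of 2.07. N3-N9 stands at 38% of its change in bond order. The blind forecast that the transition state would be central does not hold: the saddle point is early.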